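Which bonds have to be made and broken in `[N-:8]=[N+:9]=[O:4].C/[CH:5]=[CH:6]/CO>>C[C@H:5]1[N:8]=[N:9][O:4][C@@H:6]1CO`?

The step drawn here, read from left to right, is a 1,3-dipolar cycloaddition of nitrous oxide to an alkene. Two bonds form: O4-C6 and N8-C5. No bond breaks outright. C6-C5, the double bond of the alkene, drops to a single bond, and O4-N9 drops to a single bond as well. One molecule, nitrous oxide, is a chain of three atoms: N8 carries a formal negative charge, N9 a formal positive charge, and O4 stands double-bonded to N9. The other is crotyl alcohol, a trans alkene in which C5 carries a methyl group and C6 a hydroxymethyl group. New in the product is a five-membered ring of C5, N8, N9, O4 and C6, free of formal charges, where C5 bears the methyl group and N8, and C6 bears the hydroxymethyl group and O4.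

Both barriers count from the separated molecules, at B3LYP-D3(BJ)/def2-SVP in the gas phase, with geometries and harmonic frequencies of that level; in this class two molecules meet at the saddle point. The zero-point energy is the vibrational energy left at absolute zero; the saddle point's share less the starting point's is added to the electronic barrier. This step's barrier goes from 21.1 kcal/mol in electronic energy to 22.2 kcal/mol with zero-point energy: by +1.1 kcal/mol. A median correction of +1.0 kcal/mol comes from 284 counted steps of the class; the range +0.7 kcal/mol to +1.2 kcal/mol covers four of five; the step told here lies inside that range. Once 1.0 kcal/mol was added, the electronic barrier came within the margin, 0.3 kcal/mol, of the barrier with zero-point energy in at least four of five counted steps; estimate a further step likewise. Tried on this step: 21.1 kcal/mol and 1.0 kcal/mol add up to 22.1 kcal/mol; the calculation gives 22.2 kcal/mol: 0.1 kcal/mol off, inside the margin.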